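How high is the barrier of this step between two ketenes, and what margin belongs to a further reaction of its class? In `C[CH:9]=[C:1]=O` a methyl group and a hydrogen sit on C9, and C9 is joined by a double bond to C1, which carries a doubly bonded oxygen and no other group. In `CCC(C)=[C:2]=[O:6]` an ethyl group and a methyl group sit on the unlabelled carbon next to C2, so that carbon holds no hydrogen; C2 stands between it and O6, with a double bond on each side. The right-hand side, as drawn, is `CC/C(C)=[C:2]1\[C@H:9](C)[C:1](=O)[O:6]1`. As drawn, from left to right, this step is a [2+2] cycloaddition of two ketenes to a 4-alkylidene beta-lactone (the diketene type).

Each molecule gives two adjacent atoms to the new ring: C9 and C1 from one ketene, C2 and O6 from the other. Two bonds form, both between the molecules: C9-C2 joins the hydrogen-bearing end of one ketene to the central carbon of the other, and C1-O6 joins the central carbon of the one to the oxygen of the other. C9-C1 drops to a single bond, and C2-O6 drops to a single bond. The double bond from C2 to the carbon with the ethyl and methyl groups stays as drawn, and so does the double bond from C1 to its own oxygen. New in the product is a ring of four atoms, C2, C9, C1 and O6. C1 now bears O6 beside its doubly bonded oxygen, as the carbonyl carbon of a cyclic ester; C2 bears O6, C9 and the exocyclic double bond; C9 bears C1, C2, its methyl group and its hydrogen, and is drawn as a stereocentre.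

Both barriers count from the separated molecules, at B3LYP-D3(BJ)/def2-SVP in the gas phase, with geometries and harmonic frequencies of that level; in this class two molecules meet at the saddle point. The energy that vibrations keep at absolute zero, the zero-point energy, differs between starting point and saddle point: that difference is added. This reaction's barrier: 17.4 kcal/mol in electronic energy, 18.9 kcal/mol with zero-point energy; the correction is +1.5 kcal/mol. Over 272 counted reactions of the class: a median of +1.3 kcal/mol, +0.8 kcal/mol to +1.9 kcal/mol for four in five. For a further reaction of the class: its electronic barrier plus 1.3 kcal/mol, margin 0.6 kcal/mol: enough in at least four of five counted reactions. Here: 17.4 kcal/mol plus 1.3 kcal/mol makes 18.7 kcal/mol, against 18.9 kcal/mol computed: 0.2 kcal/mol apart, inside the margin.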